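In `C/C(CC#N)=[C:1]1/[CH2:5][C:6](=O)[O:2]1` the reacting atoms sit in a four-membered ring of C1, C5, C6 and O2. C1 carries O2 and, outside the ring, a double bond to a carbon bearing a methyl group and a cyanomethyl group. C5 is a methylene with two hydrogens, joined to C1 and to C6. C6 is a carbonyl carbon, with its double-bonded oxygen outside the ring, and its single bond to O2 closes the ring. The step as drawn is `C/C(CC#N)=[C:1]1/[CH2:5][C:6](=O)[O:2]1>>CC(CC#N)=[C:1]=[CH2:5].O=[C:6]=[O:2]`. The step drawn here, read from left to right, is a loss of carbon dioxide from a 4-alkylidene beta-lactone to an allene. One ring molecule gives two products. Two bonds break, C5-C6 and O2-C1, and they lie across the ring from each other, which divides the ring into a C1-C5 pair and a C6-O2 pair. C5-C1 rises to a double bond, and C6-O2 rises to a double bond. The allene `[CH2:5]=[C:1]=C(C)CC#N` is new at C1, which now bears a double bond on each side, one to the carbon with the methyl and cyanomethyl groups and one to C5, a terminal methylene. Carbon dioxide `O=[C:6]=[O:2]` is new at C6, which now bears two double bonds to oxygen, one of them to O2. In this class one molecule passes through the saddle point; its barriers here are measured from the reactant at its lowest located minimum, at B3LYP-D3(BJ)/def2-SVP, on that level's own geometries and harmonic frequencies, the gas ideal at 1 atm, 298.15 K. A Gibbs free energy of activation adds to the electronic barrier the changes in zero-point energy, thermal enthalpy and, times minus the temperature, entropy. The electronic barrier of this step, 49.0 kcal/mol, becomes 44.9 kcal/mol in free energy: the correction amounts to -4.1 kcal/mol. The entropy term alone comes to -1.6 kcal/mol: a single molecule keeps its translation and nearly all its rotation on the way to the saddle point. Over 60 counted steps of the class: a median correction of -3.9 kcal/mol, -4.5 kcal/mol to -3.1 kcal/mol for four in five; this step's correction lies inside that range. On a further step of the class take 3.9 kcal/mol off the electronic barrier and keep a margin of 0.8 kcal/mol: that held in at least four of five counted steps. 49.0 kcal/mol less 3.9 kcal/mol leaves 45.1 kcal/mol; computed: 44.9 kcal/mol; the gap, 0.2 kcal/mol, lies inside the margin.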